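Two bonds have to be made in `CCC(=O)c1cccc([C:2]#[N+:7][S-:9])c1.Br[C:8]#[CH:6]>>CCC(=O)c1cccc(-[c:2]2[n:7][s:9][c:8](Br)[cH:6]2)c1`: C2-C6 and S9-C8. The step drawn here, read from left to right, is a 1,3-dipolar cycloaddition of a nitrile sulfide to an alkyne. The nitrile sulfide `CCC(=O)c1cccc([C:2]#[N+:7][S-:9])c1` brings a chain of three atoms, C2, N7 and S9. C2 is triply bonded to N7, N7 carries the formal positive charge, and S9, at the open end of the chain, carries the formal negative charge. The alkyne `[CH:6]#[C:8]Br` brings two atoms, C6 and C8, joined by a triple bond.

Of the reacting atoms, C2 bears a benzene ring, C8 bears a bromine atom and C6 bears a hydrogen atom; N7 and S9 carry no further group. The benzene ring holds one other substituent, a propanoyl group, which is an ethyl ketone joined to the ring through its carbonyl carbon. It stands meta to the ring carbon that holds C2. The carbonyl group therefore sits on the ring, at a remove from the reacting atoms.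

The new bonds tie the two ends of the chain to the two ends of the alkyne. C2 bonds to C6, the end with hydrogen, and S9 bonds to C8, the end with bromine. The result is `CCC(=O)c1cccc(-[c:2]2[cH:6][c:8](Br)[s:9][n:7]2)c1`, in which C2, N7, S9, C8 and C6 make up a five-membered ring. Going round that ring from C2, one meets N7, then S9, then C8, then C6, and so returns to C2. Bromine stays on C8, now bonded to S9, the hydrogen stays on C6, now bonded to C2, and the benzene ring stays on C2, beside N7. The ketone is carried through as drawn on the left.

Nothing leaves: every atom of the two molecules is found in the product, and nitrogen and sulfur are bonded on both sides of the arrow. Each of C2-N7 and C6-C8 is drawn triple on the left and as a ring bond on the right, and the bond order of each goes down in the same step.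

Counted from the complex of the two partners, the energies are electronic, at B3LYP-D3(BJ)/def2-SVP in the gas phase; how far a bond has come is measured by the share made of its change in Wiberg bond order from end to end of the path. 15.3 kcal/mol is the barrier, -78.0 kcal/mol the reaction energy. The saddle point in numbers: C2-C6 2.33 Å (bond order 0.22) and S9-C8 2.78 Å (bond order 0.20). There the two forming bonds have come 17% of their way on the mean; in its class, 205 steps computed alike, the median is 18% and eight of ten lie between 16% and 20%: this step lies at the lower edge of that span, within a point of its end. Up to a reaction energy of -75.4 kcal/mol, their median, these steps make up the more downhill half, with saddle points at a median of 17%; the other half at 19%: in this class the bonds have come less far at the saddle points of the more downhill steps; this step is of the more downhill half. Three classes computed alike, in the order of their median reaction energies, each with that median and with the median of how far the bonds have come at its saddle points: this step's own class, 205 steps: -75.4 kcal/mol, 18%; 53 steps of the kind a [2+2] cycloaddition of a ketene with an alkene to a cyclobutanone: -28.4 kcal/mol, 41%; 42 steps of the kind a Chugaev elimination: +2.6 kcal/mol, 45%. Within 2 points of the median of this step's class: there lie eight of ten or more of its steps, and so much a next step of the class has to allow for; less far the more downhill that next step is. B3LYP-D3(BJ)/def2-SVP puts this step's reaction energy too high: on the same geometries ωB97M-V/def2-TZVP gives -86.4 kcal/mol. At ωB97M-V/def2-TZVP the median reaction energy for this step's class would be about -83 kcal/mol in place of -75.4 kcal/mol.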